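Let us start with what is on the board. `CC[C@@:2]1(c2ccc(Cl)cc2)[CH2:5][C:4](=O)[O:8]1` is a four-membered ring holding one oxygen and three carbons. C2 is a ring carbon with no hydrogen: it carries an ethyl group and a para-chlorophenyl group, and it is bonded to the ring oxygen O8 and to the methylene carbon C5. C5 links C2 to C4, the carbonyl carbon, and C4 is bonded back to O8. The ring is a lactone, with the ester group built into it.

Four ring bonds, then, and we can pull the ring apart along two opposite pairs of them. One branch is the loss of a ketene, `CC[C@@:2]1(c2ccc(Cl)cc2)[CH2:5][C:4](=O)[O:8]1>>CC[C:2](c1ccc(Cl)cc1)=[O:8].O=[C:4]=[CH2:5]`. Here the two bonds that break are C5-C2 and O8-C4; C2 keeps O8 in the ketone `CCC(=O)c1ccc(Cl)cc1`, and C4 keeps C5 in `C=C=O`. The other branch is the loss of carbon dioxide, `CC[C@@:2]1(c2ccc(Cl)cc2)[CH2:5][C:4](=O)[O:8]1>>CC[C:2](c1ccc(Cl)cc1)=[CH2:5].O=[C:4]=[O:8]`. Now the two bonds that break are C5-C4 and C2-O8; C2 stays joined to C5 in the alkene `C=C(CC)c1ccc(Cl)cc1`, and C4 keeps O8 in `O=C=O`. Both branches draw on the same four ring bonds, and they differ in which pair goes.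

What should one make of this from the structures alone? The forecaster reasoned that stretching C2-O8 in the carbon dioxide branch would build positive character on C2. It reasoned that a tertiary, benzylic centre should carry that charge. The forecaster argued that carbon dioxide should be an exceptionally stable product. The forecaster thought that the ketene branch would place no useful charge on C2. It thought that ketene would be a far less stable fragment. The forecaster expected that the loss of carbon dioxide would have the lower barrier, and it guessed a size for the gap.

Now the energies, and first their convention: what follows is electronic energy at ωB97M-V/def2-TZVP on geometries from B3LYP-D3(BJ)/def2-SVP in the gas phase wherever nothing else is named, with each barrier counted from the reactant at its lowest located minimum. On the direction of the pair, the blind forecast that the loss of carbon dioxide path would have the lower barrier holds: the barrier in electronic energy above the reactant at its lowest located minimum at ωB97M-V/def2-TZVP//B3LYP-D3(BJ)/def2-SVP in the gas phase on the loss of a ketene path, 54.8 kcal/mol, is higher than that on the loss of carbon dioxide path, 38.5 kcal/mol. The blind forecast of 18.0 kcal/mol for the gap by which the loss of carbon dioxide path would lie below the other, both barriers taken in electronic energy above the reactant at its lowest located minimum at ωB97M-V/def2-TZVP//B3LYP-D3(BJ)/def2-SVP in the gas phase, came out 1.7 kcal/mol too large, which counts as a hit. Side by side, the barrier in electronic energy above the reactant at its lowest located minimum at ωB97M-V/def2-TZVP//B3LYP-D3(BJ)/def2-SVP in the gas phase of the loss of carbon dioxide path lies 16.3 kcal/mol below that of the loss of a ketene path, and the loss of carbon dioxide path is favoured over the loss of a ketene path, of the paths computed. For comparison, the barrier in electronic energy above the reactant at its lowest located minimum at B3LYP-D3(BJ)/def2-SVP in the gas phase on the loss of carbon dioxide path, 31.6 kcal/mol, is lower than that on the loss of a ketene path, 47.8 kcal/mol. The two product sides come next: the reaction energy in electronic energy between the separate, relaxed molecules of the two sides at ωB97M-V/def2-TZVP//B3LYP-D3(BJ)/def2-SVP in the gas phase on the loss of a ketene path, 27.1 kcal/mol, is higher than that on the loss of carbon dioxide path, -6.2 kcal/mol.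

What do the two saddle points look like? We take the bonds that break, one path at a time. The charges are IAO charges and the bond orders are of Wiberg's kind, in the IAO basis, at B3LYP-D3(BJ)/def2-SVP. We begin with the ketene path. There, C5-C2 has made 71% of its change in bond order at the transition state of the loss of a ketene path, and O8-C4 has made 41% of its change in bond order. C5-C2 is further along than O8-C4 at the transition state of the loss of a ketene path. Turning to the carbon dioxide path, C5-C4 has made 29% of its change in bond order at the transition state of the loss of carbon dioxide path, and C2-O8 has made 85% of its change in bond order. At the transition state of the loss of carbon dioxide path, C5-C4 is less advanced than C2-O8. Where along the path do the two saddle points sit? The transition state is central in both paths.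

Now we go round the ring atom by atom, across the pair. Take C2, the atom with both substituents: the charge on C2 at the transition state of the loss of a ketene path, 0.35 e, is more positive than that at the transition state of the loss of carbon dioxide path, 0.23 e. On these charges, the forecaster's guess that positive character would build on C2 in the carbon dioxide branch rather than in the ketene branch does not hold. Take O8, the ring oxygen: the charge on O8 at the transition state of the loss of carbon dioxide path, -0.55 e, is more negative than that at the transition state of the loss of a ketene path, -0.38 e. At C4, the carbonyl carbon, the charge on C4 at the transition state of the loss of a ketene path, 0.45 e, is more negative than that at the transition state of the loss of carbon dioxide path, 0.55 e. That leaves C5, the methylene carbon: the charge on C5 at the transition state of the loss of a ketene path, -0.45 e, is more negative than that at the transition state of the loss of carbon dioxide path, -0.36 e. Does the charge on C5 at the transition state go along with the barrier in this pair? In this pair the lower barrier in electronic energy above the reactant at its lowest located minimum at ωB97M-V/def2-TZVP//B3LYP-D3(BJ)/def2-SVP in the gas phase goes with the less negative charge on C5 at the transition state.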